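I start with what is drawn. The reactant is `C/[C:8]([C:4]([CH:5]=O)=[CH2:6])=[C:3](\N)O`. C3 carries an amino group and a hydroxyl group and is double-bonded to C8. C8 carries a methyl group and is joined to C4. C4 holds the aldehyde carbon C5 and a double bond to the methylene end C6.

Now the product, `C[C:8](=[C:4]=[CH2:6])[C:3](N)(O)[CH:5]=O`. The aldehyde group sits on C3. So C3-C5 forms and C4-C5 breaks. The aldehyde group moves as a unit from C4 to C3. I commit to that.

What happens to the carbons in between? C3-C8 drops to a single bond. C8-C4 rises to a double bond. C4 then has two double bonds, one to C8 and one to C6, and C3 has four single bonds.

At the saddle point, C3, C8, C4 and C5 make a ring of four atoms. C6 stays outside it.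

Now I need an energy. The convention comes once: barriers are counted from the minimum at the reactant end of the path; unless something else is named they are given in electronic energy, in the gas phase, at B3LYP-D3(BJ)/def2-SVP.

How high is the saddle point at the level that found the geometries? The optimised structures yield a barrier in electronic energy above the minimum at the reactant end of the path at B3LYP-D3(BJ)/def2-SVP in the gas phase that comes to 80.8 kcal/mol. Where does the product minimum lie? The same calculation returns a 33.8 kcal/mol reaction energy in electronic energy between the minima at the two ends of the path at B3LYP-D3(BJ)/def2-SVP in the gas phase.

What does each other level say on these geometries? I take the one with the same basis set name next. The single points come out with a barrier in electronic energy above the minimum at the reactant end of the path at B3LYP/def2-SVP//B3LYP-D3(BJ)/def2-SVP in the gas phase that comes to 80.5 kcal/mol. Beside it stands a 33.5 kcal/mol reaction energy in electronic energy between the minima at the two ends of the path at B3LYP/def2-SVP//B3LYP-D3(BJ)/def2-SVP in the gas phase. As for the shift, in electronic energy in the gas phase, the change from B3LYP-D3(BJ)/def2-SVP to B3LYP/def2-SVP//B3LYP-D3(BJ)/def2-SVP moves the barrier, counted from the minimum at the reactant end of the path, by 0.3 kcal/mol, which counts as about the same.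

One level remains. Its single points come to a barrier in electronic energy above the minimum at the reactant end of the path at ωB97M-V/def2-TZVP//B3LYP-D3(BJ)/def2-SVP in the gas phase that comes to 75.6 kcal/mol. For the two minima I get a 25.6 kcal/mol reaction energy in electronic energy between the minima at the two ends of the path at ωB97M-V/def2-TZVP//B3LYP-D3(BJ)/def2-SVP in the gas phase. Against the geometry's own level, in electronic energy in the gas phase, the change from B3LYP-D3(BJ)/def2-SVP to ωB97M-V/def2-TZVP//B3LYP-D3(BJ)/def2-SVP lowers the barrier, counted from the minimum at the reactant end of the path, by 5.2 kcal/mol.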